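The problem as set: for `N/[N:7]=[C:1](\N)C[C:3](=O)[NH:4]O>>N[N:7]([C@@:1]1(N)C[C:3]1=O)[NH:4]O`, treated at B3LYP-D3(BJ)/def2-SVP in the gas phase, what is the barrier as electronic energy, counted from the minimum at the reactant end of the path? And what are the lengths of the forming and breaking bonds at the transition state?

In the drawn structures the nitrogen N4, which bears the hydroxyl group, sits on the carbonyl carbon C3. In the product it sits on N7. So N4-C3 breaks and N4-N7 forms. C3-C1 closes a three-membered ring that holds the carbonyl group. The reacting atoms C1, C3, N4 and N7 make up a ring of four atoms at the transition state.

The forecaster reasoned that a strong amide bond would be given up for a weak nitrogen-nitrogen bond and a cyclopropanone ring, and that the nitrogen substituents would help only slightly. It therefore expected a thermally inaccessible barrier. It expected the amide bond to be substantially stretched yet still held, since N4 should stay near C3 while reaching N7. The new nitrogen-nitrogen contact should be somewhat shorter than that.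

On the energy at this level, the blind forecast of 60.0 kcal/mol for the barrier in electronic energy above the minimum at the reactant end of the path came out 49.9 kcal/mol too low. For the new bond, the blind forecast of 1.95 Å for N4-N7 at the transition state came out 0.15 Å too long, which counts as a hit. For the amide bond, the forecast of 2.05 Å for N4-C3 came out 0.44 Å too long. As to the ring closure, the calculation gives C3-C1 measuring 1.57 Å, and at the transition state C3-C1 is further along than N4-C3.

To sum up, the barrier is 109.9 kcal/mol in electronic energy, counted from the reactant, at B3LYP-D3(BJ)/def2-SVP in the gas phase. At the saddle point C3-C1 is 1.57 Å, N4-N7 is 1.80 Å and N4-C3 is 1.61 Å.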